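`COC(=O)[CH:4]=[N+:9]=[N-:6].CS(=O)(=O)[C:3]#[N:5]`

The bonds to be made, C4-C3 and N6-N5, and the bonds that change their order, C4-N9 and C3-N5, all stand in the reaction as drawn: `COC(=O)[CH:4]=[N+:9]=[N-:6].CS(=O)(=O)[C:3]#[N:5]>>COC(=O)[C@H:4]1[N:9]=[N:6][N:5]=[C:3]1S(C)(=O)=O`. The step drawn here, read from left to right, is a 1,3-dipolar cycloaddition of a diazo compound to a nitrile.

What is the diazo compound? It is methyl diazoacetate, `COC(=O)[CH:4]=[N+:9]=[N-:6]`. C4 bears one hydrogen and the methyl ester group, and a double bond joins it to N9. N9 carries the formal positive charge and is doubly bonded to N6, the terminal atom of the chain, which carries the formal negative charge.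

What is the nitrile? It is methanesulfonyl cyanide, `CS(=O)(=O)[C:3]#[N:5]`. C3 is triply bonded to N5 and singly bonded to the sulfur of the methylsulfonyl group. N5 is a terminal atom and bears nothing else.

Which atoms are joined? C4, the carbon end of the diazo chain, bonds to the nitrile carbon C3, and C4-C3 forms. N6, the nitrogen end of the same chain, bonds to the nitrile nitrogen N5, and N6-N5 forms. C4-N9 drops to a single bond. C3-N5 drops to a double bond.

What is new in the product, `COC(=O)[C@H:4]1[N:9]=[N:6][N:5]=[C:3]1S(C)(=O)=O`? It holds a five-membered ring of two carbons and three nitrogens, and it carries no formal charges. C4 is now a stereocentre, bearing its hydrogen and the ester group inside the ring frame, and C3 bears the methylsulfonyl group.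

In this class two molecules meet at the saddle point; level, geometries and harmonic frequencies: B3LYP-D3(BJ)/def2-SVP, gas phase; both barriers count from the separated molecules. Added here is the change in zero-point energy, the energy that a molecule's vibrations keep even at absolute zero. In electronic energy 3.6 kcal/mol, with zero-point energy 4.8 kcal/mol: this reaction's correction comes to +1.2 kcal/mol. In the 47 reactions counted for this class the median correction is +1.4 kcal/mol, four in five from +0.9 kcal/mol to +1.8 kcal/mol. Among these reactions a correction of +1.4 kcal/mol brought the electronic barrier to the one with zero-point energy, within a margin of 0.5 kcal/mol, in at least four cases in five. For this reaction the sum is 5.0 kcal/mol, the computed barrier 4.8 kcal/mol: a gap of 0.2 kcal/mol, inside the margin. On the same geometries the more reliable ωB97M-V/def2-TZVP gives this step an electronic barrier of 11.8 kcal/mol.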